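`O[CH:3]=[O:8].O=[CH:1][NH:7][CH3:9]`

Start with the ring. At the saddle point the reacting atoms form a ring of six atoms. I name them from the labels: C9, H9, O8, C3, N7, C1.

Now the two molecules. One is `O[CH:3]=[O:8]`, with the double bond between C3 and O8. The other is `O=[CH:1][NH:7][CH3:9]`, where N7 carries the formyl carbon C1 on one side and the methyl carbon C9 on the other. The product is `O=[CH:1][CH2:9][NH:7][CH:3](O)[OH:8]`.

I go round the ring bond by bond. C9-H9 breaks. O8-H9 forms, so H9 passes from carbon to oxygen. C3-N7 forms, so the nitrogen is joined to the acid's carbon. C3-O8 drops to a single bond. N7-C1 breaks and C9-C1 forms, so the formyl group shifts from the nitrogen to the neighbouring carbon. Count: three bonds form, two break. All of it happens in the same step.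

That is the step as drawn. Now I need an energy, and an energy needs a convention: what follows is electronic energy at B3LYP-D3(BJ)/def2-SVP in the gas phase wherever nothing else is named, with each barrier counted from the separated molecules.

How high is the saddle point at the level that found the geometries? The optimised structures yield a barrier of 75.1 kcal/mol in electronic energy above the separated molecules at B3LYP-D3(BJ)/def2-SVP in the gas phase.

What does the dispersion term do here? I take it out and keep the rest, which leaves a barrier of 79.9 kcal/mol in electronic energy above the separated molecules at B3LYP/def2-SVP//B3LYP-D3(BJ)/def2-SVP in the gas phase. Read as a shift, at B3LYP-D3(BJ)/def2-SVP, in electronic energy, the D3(BJ) dispersion term lowers the barrier, counted from the separated molecules, by 4.8 kcal/mol.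

Next name on my list, with another basis set as well. How high is the barrier there? The single points return a barrier of 72.1 kcal/mol in electronic energy above the separated molecules at M06-2X/def2-TZVP//B3LYP-D3(BJ)/def2-SVP in the gas phase. Against the geometry's own level, in electronic energy in the gas phase, the change from B3LYP-D3(BJ)/def2-SVP to M06-2X/def2-TZVP//B3LYP-D3(BJ)/def2-SVP lowers the barrier, counted from the separated molecules, by 2.9 kcal/mol.

One level remains. What does it make of this same saddle point? The computed result is a barrier of 74.1 kcal/mol in electronic energy above the separated molecules at ωB97M-V/def2-TZVP//B3LYP-D3(BJ)/def2-SVP in the gas phase.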